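`Fc1ccc([C:3]#[N+:2][O-:1])cc1.CCO[C:5]#[CH:7]>>CCO[c:5]1[o:1][n:2][c:3](-c2ccc(F)cc2)[cH:7]1`

`Fc1ccc([C:3]#[N+:2][O-:1])cc1.C[C:5]#[CH:7]>>C[c:5]1[o:1][n:2][c:3](-c2ccc(F)cc2)[cH:7]1`

Each of the two reactions drawn here, read from left to right, is a 1,3-dipolar cycloaddition of a nitrile oxide to an alkyne.

In the ethoxy member and the methyl member alike, one reactant is the same molecule, `[O-:1][N+:2]#[C:3]c1ccc(F)cc1`. This is a nitrile oxide whose carbon C3 carries a para-fluorophenyl ring. C3 is triple-bonded to N2, and N2, with a formal positive charge, is bonded to O1, with a formal negative charge. The fluorine stands on the aryl ring, opposite the ring carbon bonded to C3. The second reactant in each reaction is a terminal alkyne with the triple bond C7-C5: C7 bears a hydrogen and C5 bears the substituent. In both reactions two new bonds form, C3-C7 and O1-C5, and no bond is drawn as breaking. The atoms O1, N2, C3, C7 and C5 close into a ring of five atoms, in which C3-N2, N2-O1 and C7-C5 are all ring bonds.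

One group is changed. The ethoxy member's alkyne, `[CH:7]#[C:5]OCC`, has an ethoxy group joined to C5 through its oxygen, and the methyl member's alkyne, `[CH:7]#[C:5]C`, has a methyl group on C5. This group therefore sits directly on an atom of the new bond O1-C5. The ethoxy member gives `CCO[c:5]1[cH:7][c:3](-c2ccc(F)cc2)[n:2][o:1]1` and the methyl member gives `C[c:5]1[cH:7][c:3](-c2ccc(F)cc2)[n:2][o:1]1`. Each product is an isoxazole with the para-fluorophenyl ring on C3, a hydrogen on C7 and the changed group on C5.

The numbers compared are electronic energies in the gas phase; two barriers that lie 1.0 kcal/mol or less apart count as too close to call; each structure is the one optimised at B3LYP-D3(BJ)/def2-SVP, whatever the level of its energy; either member's barrier starts from the separated molecules. At B3LYP/def2-SVP the barrier is 13.6 kcal/mol for the ethoxy member and 16.0 kcal/mol for the methyl member: the two lie 2.4 kcal/mol apart, and the ethoxy member has the lower barrier. At B3LYP-D3(BJ)/def2-SVP one finds a barrier of 7.5 kcal/mol for the ethoxy member and of 10.6 kcal/mol for the methyl member; the ethoxy member's is the lower by 3.1 kcal/mol. Set against B3LYP/def2-SVP, B3LYP-D3(BJ)/def2-SVP moves the ethoxy member's barrier by -6.1 kcal/mol and the methyl member's by -5.4 kcal/mol; taken as the methyl member's barrier less the ethoxy member's, the gap is +2.4 kcal/mol at B3LYP/def2-SVP and +3.1 kcal/mol at B3LYP-D3(BJ)/def2-SVP, a move of 0.7 kcal/mol. Across 101 counted pairs of 82 reactions in this class, 6.1 kcal/mol is the median size of a barrier's move and 0.5 kcal/mol that of a gap's; eight of ten gaps move by 1.0 kcal/mol or less; the order that is called at B3LYP/def2-SVP, in 51 pairs, stands at B3LYP-D3(BJ)/def2-SVP in 40, is turned round in none and is too close to call in 11; the count holds this pair too. When a further pair of the class is taken up, the gap at B3LYP-D3(BJ)/def2-SVP is usually found within 1.0 kcal/mol of the gap at B3LYP/def2-SVP; against a gap's 0.5 kcal/mol, a barrier's own median move is 6.1 kcal/mol: twice as much or more; none of these numbers says how accurate either level is. This pair's gap moves by 0.7 kcal/mol, within the 1.0 kcal/mol that eight of ten keep; the pair's order holds: the ethoxy member has the lower barrier at B3LYP/def2-SVP and at B3LYP-D3(BJ)/def2-SVP.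

How often such an estimate holds was counted on some computed cases of the class; for further cases it may hold less often.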